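Groups on the reacting atoms, straight off the drawing: `COC[N:3]=[N+:2]=[N-:8].c1coc(C[C:6]#[CH:4])n1>>COC[n:3]1[n:2][n:8][c:6](Cc2ncco2)[cH:4]1`. One partner is an azide. N3, the nitrogen that carries the substituent, bears a methoxymethyl group, whose methylene carbon is joined to N3 and to the ether oxygen. N2 is the central nitrogen, with the formal plus charge, and N8 is the terminal nitrogen, with the formal minus charge and no substituent. The other partner is a terminal alkyne. C4 is the end of the triple bond and bears one hydrogen, while C6 is the inner alkyne carbon and bears a methylene group. That methylene links C6 to an oxazole ring, at the ring carbon between the ring oxygen and the ring nitrogen. In the reaction the azide adds across the triple bond: N3-C4 forms, N8-C6 forms, and no bond is drawn as breaking. New in the product is a five-membered triazole ring that runs through N3, N2, N8, C6 and C4, with C4 as its one carbon bearing hydrogen.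

We have computed 37 reactions of this reaction's class ourselves and counted them into a card (the numbers of one class's reactions, counted together); as drawn, each of them is a 1,3-dipolar cycloaddition of an azide to an alkyne; they all pair an azide with a terminal alkyne; where a reaction has more than one path, the card counts the one that bonds the substituted carbon of the alkyne to the terminal nitrogen of the azide. From one of the card's reactions to the next the group on the azide's nitrogen and the group on the methylene carbon beside a terminal triple bond change; nothing else that is drawn differs among them. Electronic energies throughout, at ωB97M-V/def2-TZVP//B3LYP-D3(BJ)/def2-SVP in the gas phase; barriers are measured from the separated molecules. The barriers on the card centre on a median of 19.4 kcal/mol and, for eight of ten, stay between 17.6 kcal/mol and 20.5 kcal/mol. As an estimate for a member left out, the median of the others has a mean absolute error of 0.8 kcal/mol; for 89% of the members it lies within two kcal/mol. The card's estimate for this reaction, made without it, comes to 19.4 kcal/mol. The calculation on this reaction itself puts the barrier at 18.8 kcal/mol. Of the card's barriers eight in ten fill a range, and this one lies inside it. The estimate came out 0.6 kcal/mol too high, a miss smaller than the card's mean error of 0.8 kcal/mol. At the saddle point, N3-C4 spans 2.15 Å to 2.21 Å over the card's middle eight tenths, is estimated at 2.18 Å and calculated at 2.18 Å; N8-C6 spans 2.17 Å to 2.24 Å over the card's middle eight tenths, is estimated at 2.20 Å and calculated at 2.20 Å. The two forming bonds are equally long to within 0.03 Å, in the estimate and in the calculation.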